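In this step, `C[C:7](C)=[CH2:6].C[CH2:2][CH2:5]N>>C/[CH:2]=[CH:5]\N.C[CH:7](C)[CH3:6]`, the carbon C5 carries the amino group and two hydrogens, one of them H5, and its neighbour C2 carries a methyl group and two hydrogens, one of them H2. On the alkene, C7 carries two methyl groups and C6 carries two hydrogens. Steps of two public data sets, computed anew, with the same pattern of forming, breaking and order-changing bonds between the same elements make up its class.

The two molecules are isobutene and propylamine. Isobutene is a small alkene with a methylene end, C6, and a branched end, C7, and it has no other functional group. Propylamine is a saturated chain of three carbons with the nitrogen at one end. The carbons that react are C5, bonded to the nitrogen, and C2 beside it, while the methyl group at the far end of the chain takes no part. No bond to nitrogen changes, and the nitrogen keeps both its hydrogens.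

Two hydrogens pass from the amine to the alkene. H5 leaves C5: the H5-C5 bond breaks and the C7-H5 bond forms. H2 leaves C2: the H2-C2 bond breaks and the C6-H2 bond forms. No new bond joins a carbon of one molecule to a carbon of the other, as only hydrogens cross between them. At the saddle point the reacting atoms form a ring of six atoms: C7, C6, H2, C2, C5 and H5.

The C7-C6 bond drops to a single bond, and the C5-C2 bond rises to a double bond. The products are isobutane, in which C7 now bears the former H5 and C6 is a methyl group holding the former H2, and an aminopropene, in which C5 and C2 each keep one hydrogen and the amino and methyl groups stand cis across the new double bond as drawn.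

The geometries come from B3LYP-D3(BJ)/def2-SVP; the barriers, electronic energies in the gas phase, count from the separated molecules. Between B3LYP/def2-SVP and B3LYP-D3(BJ)/def2-SVP this step's barrier moves by -6.9 kcal/mol: from 49.4 kcal/mol to 42.5 kcal/mol. Among the 71 steps of its class computed alike the median move is -5.7 kcal/mol; between -6.9 kcal/mol and -4.7 kcal/mol lie eight of ten: this step lies at the lower edge of that span. Add the class's median to a barrier at B3LYP/def2-SVP: in eight of ten or more of these steps the sum lay within 1.2 kcal/mol of the barrier at B3LYP-D3(BJ)/def2-SVP; on a next step of the class allow for as much. This step's own sum, 43.7 kcal/mol, misses its barrier at B3LYP-D3(BJ)/def2-SVP by 1.2 kcal/mol: within the allowance; taken as it is, the barrier at B3LYP/def2-SVP misses that at B3LYP-D3(BJ)/def2-SVP by 6.9 kcal/mol; this step is itself among the 71 steps counted.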